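Two new bonds from nitrogen to carbon have to be made, and which nitrogen meets which carbon is the whole issue. The azide `Clc1ccc([N:1]=[N+:9]=[N-:6])cc1` offers two ends: N1, which carries the chlorophenyl ring, and the terminal N6, with N9 between them. The alkene `COC[CH:3]=[CH2:2]` also offers two ends: the methylene carbon C2 and the carbon C3, which bears the methoxymethyl group. In one orientation the bonds N1-C2 and N6-C3 form, giving `COC[C@H:3]1[CH2:2][N:1](c2ccc(Cl)cc2)[N:9]=[N:6]1`; this is the substituted carbon at terminal nitrogen path. In the other orientation the bonds N1-C3 and N6-C2 form, giving `COC[C@H:3]1[CH2:2][N:6]=[N:9][N:1]1c1ccc(Cl)cc1`; this is the substituted carbon at substituted nitrogen path. No bond is broken outright in either case. As drawn, the alkene double bond between C2 and C3 drops to a single bond, as does the azide double bond between N1 and N9, and the product in each case is a ring of five atoms holding three nitrogens and two carbons. The two products differ only in whether the aryl group and the methoxymethyl group stand on neighbouring ring atoms or apart.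

Several questions are open. How close have the partners come at each saddle point? Do the two new bonds of one path advance evenly? How high is each barrier, and does the reaction energy tell the two products apart?

Geometry comes before energy. In both paths the reacting atoms form a ring of five atoms at the transition state. The optimised saddle point of the path that joins C3 to N6 has N1-C2 at 2.18 Å and N6-C3 at 2.15 Å at the transition state of the substituted carbon at terminal nitrogen path. For its rival, the structure that joins C3 to N1, N6-C2 at the transition state of the substituted carbon at substituted nitrogen path, 2.08 Å, is shorter than N1-C3, 2.21 Å.

Distances alone do not say how much bonding has been built up, and for that a bond-order measure is needed: by bond order is meant the Wiberg bond order in the IAO basis, at B3LYP-D3(BJ)/def2-SVP. On this measure, the mean share of their change in bond order that the two forming bonds have made at the transition state of the substituted carbon at terminal nitrogen path, 33%, and that at the transition state of the substituted carbon at substituted nitrogen path, 35%, are about the same. As to the position along the reaction coordinate, the transition state is early in both paths. Whether all the changing bonds move evenly is a separate question, and here the synchronicity at the transition state of the substituted carbon at terminal nitrogen path, 0.95, is larger than that at the transition state of the substituted carbon at substituted nitrogen path, 0.87.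

Now the energies. As a convention for what comes next, energies are given in electronic energy at ωB97M-V/def2-TZVP//B3LYP-D3(BJ)/def2-SVP in the gas phase, unless something else is named, and a barrier is counted from the separated molecules. The products are considered at the outset of this part, as a check on whether the fork is already visible in the end points: the reaction energy in electronic energy between the separate, relaxed molecules of the two sides at ωB97M-V/def2-TZVP//B3LYP-D3(BJ)/def2-SVP in the gas phase on the substituted carbon at terminal nitrogen path, -32.6 kcal/mol, and that on the substituted carbon at substituted nitrogen path, -32.2 kcal/mol, are about the same.

The barriers, taken from the common zero of azide plus alkene, are the quantity on which the comparison of the two orientations rests. According to the calculation, going from the substituted carbon at terminal nitrogen path to the substituted carbon at substituted nitrogen path lowers the barrier in electronic energy above the separated molecules at ωB97M-V/def2-TZVP//B3LYP-D3(BJ)/def2-SVP in the gas phase by 3.3 kcal/mol, from 19.9 kcal/mol to 16.6 kcal/mol. The verdict is limited to the two orientations examined and to electronic energies of isolated molecules: the substituted carbon at substituted nitrogen path is favoured over the substituted carbon at terminal nitrogen path, of the paths computed.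

One further check is available, namely the same comparison with the energies taken directly from the method used for the geometries. There, the barrier in electronic energy above the separated molecules at B3LYP-D3(BJ)/def2-SVP in the gas phase on the substituted carbon at substituted nitrogen path, 10.2 kcal/mol, is lower than that on the substituted carbon at terminal nitrogen path, 13.9 kcal/mol.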